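`CCOC(=O)[C@@:7](C1CC1)([C:4](=[O:9])[O-:2])[N+:6](=O)[O-]`

Start with the carbon that matters, C7. It bears four groups: the ethyl ester, a cyclopropyl group, the nitro group through N6, and the carboxylate through C4. The carboxylate carbon C4 bears two oxygens, with O9 drawn double-bonded and O2 drawn single-bonded with the negative charge. N6 carries a formal positive charge, with one oxygen drawn double-bonded and one drawn negative. The drawing gives C7 a defined configuration. On the product side C7 has three neighbours, and no configuration is drawn there.

Written out, the step is `CCOC(=O)[C@@:7](C1CC1)([C:4](=[O:9])[O-:2])[N+:6](=O)[O-]>>CCOC(=O)[C:7](C1CC1)=[N+:6]([O-])[O-].[C:4](=[O:9])=[O:2]`.

The step drawn here, read from left to right, is a loss of carbon dioxide from a nitroacetate anion.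

Reading across the arrow, one bond breaks: C4-C7. C4 is lost with both its oxygens as carbon dioxide, `[O:9]=[C:4]=[O:2]`. O2-C4 rises to a double bond. C7-N6 rises to a double bond as well. N6 keeps its positive charge and carries two oxygens drawn negative in `CCOC(=O)[C:7](C1CC1)=[N+:6]([O-])[O-]`. The ester group and the cyclopropyl group stay on C7, and the organic fragment on the right has the same net charge as the anion on the left. Those are the changes that the drawing fixes. Where they happen along the path, and what they cost, the drawing leaves open.

Before the numbers: energies are given in electronic energy at B3LYP-D3(BJ)/ma-def2-SVP (with p functions on hydrogen) in a conductor-like polarizable continuum model of water and a barrier is counted from the minimum at the reactant end of the path, unless something else is named; the geometries were optimised in that medium too. The bond orders are of Wiberg's kind, in the IAO basis. The path runs in one stage.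

At which place in the stretch is C4-C7 half changed? C4-C7 is half changed at 45% of the stretch of the path in which the bonds change.

Where does the transition state lie? The transition state comes at 52% of that stretch. The bond to look at there is C4-C7: the point at 52% of the stretch of the path in which the bonds change has an electronic energy at B3LYP-D3(BJ)/ma-def2-SVP (with p functions on hydrogen) in a conductor-like polarizable continuum model of water of 11.3 kcal/mol above the minimum at the reactant end of the path, with 2.10 Å for C4-C7 (bond order 0.34).

How high is the barrier to losing C4 from C7? The calculation puts it at a barrier of 11.3 kcal/mol at B3LYP-D3(BJ)/ma-def2-SVP (with p functions on hydrogen) in a conductor-like polarizable continuum model of water, in electronic energy, above the minimum at the reactant end of the path. Beside it stands a barrier of 15.4 kcal/mol at ωB97M-V/def2-TZVP//B3LYP-D3(BJ)/ma-def2-SVP (with p functions on hydrogen) in a conductor-like polarizable continuum model of water, in electronic energy, above the minimum at the reactant end of the path.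

How far has the bond change come at the transition state? Judged by how far the bond change has come at the transition state, 58% (under 40% early, over 60% late), the transition state is central; the per cent of the stretch says where it lies on the way, which is another measure.

Then the atoms to look at are C4 and C7 once more: the point at 98% of the stretch of the path in which the bonds change has an electronic energy at B3LYP-D3(BJ)/ma-def2-SVP (with p functions on hydrogen) in a conductor-like polarizable continuum model of water of 6.2 kcal/mol above the minimum at the reactant end of the path, with 2.54 Å for C4-C7 (bond order 0.05).

The point at 98% of that stretch is not the path's end: its energy stands 5.7 kcal/mol above the minimum at the product end of the path. The step as drawn has a 0.5 kcal/mol reaction energy at B3LYP-D3(BJ)/ma-def2-SVP (with p functions on hydrogen) in a conductor-like polarizable continuum model of water, in electronic energy, between the minima at the two ends of the path.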